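`N#Cc1ccc([N:1]=[N+:8]=[N-:3])cc1.C[CH:9]=[CH2:6]>>C[C@H:9]1[N:3]=[N:8][N:1](c2ccc(C#N)cc2)[CH2:6]1`

`Cc1ccc([N:1]=[N+:8]=[N-:3])cc1.C[CH:9]=[CH2:6]>>Cc1ccc([N:1]2[N:8]=[N:3][C@@H:9](C)[CH2:6]2)cc1`

Taken from left to right as drawn, the one reaction is a 1,3-dipolar cycloaddition of an azide to an alkene and so is the other.

Apart from the opposite configurations drawn at C9, which are arbitrary since each reaction gives both enantiomers, one change separates the two drawings: the group on N1 is 4-cyanophenyl in the 4-cyanophenyl member and 4-methylphenyl in the 4-methylphenyl member. Left-hand side, in each member: an aryl azide, its nitrogen chain running N1, N8, N3, with a formal plus charge on N8 and a formal minus charge on N3, and propene, with its double bond between C6 and C9 and a methyl group on C9. Right-hand side: one neutral molecule with a five-membered ring of N1, N8, N3, C9 and C6. In both members the right-hand side has two bonds that the left-hand side lacks: N1-C6 and N3-C9. C6-C9 drops to a single bond, and N1-N8 drops to a single bond. The formal charges on N8 and N3 are gone. On both sides of each reaction the changed aryl group stands directly on N1, an atom whose bonds change. Its cyano group or its methyl group is further off, on the ring carbon para to the one bonded to N1.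

One definition serves both members: right-hand side less left-hand side, taken between the separate, relaxed molecules of the two sides; the four reaction energies are electronic energies, computed for the gas phase; reactants and products keep the structures optimised at B3LYP-D3(BJ)/def2-SVP, at whichever level their energy is computed; lower means further towards the negative; at 1.0 kcal/mol or less apart, two reaction energies are too close to call.

Taken at M06-2X/def2-TZVP, the reaction energy is -30.2 kcal/mol in the 4-cyanophenyl member's case and -28.6 kcal/mol in the 4-methylphenyl member's: the 4-cyanophenyl member is lower in reaction energy by 1.6 kcal/mol.

At ωB97M-V/def2-TZVP the 4-cyanophenyl member shows a reaction energy of -32.8 kcal/mol, the 4-methylphenyl member one of -31.2 kcal/mol: the 4-cyanophenyl member is lower in reaction energy by 1.6 kcal/mol.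

Subtracting the 4-cyanophenyl member's reaction energy from the 4-methylphenyl member's gives the energy of a formal exchange: the 4-methylphenyl member's reaction forwards, the 4-cyanophenyl member's backwards.

The step from M06-2X/def2-TZVP to ωB97M-V/def2-TZVP changes the reaction energy of the 4-cyanophenyl member by -2.6 kcal/mol and that of the 4-methylphenyl member by -2.6 kcal/mol: the difference stays at +1.6 kcal/mol, the same to the tenth.

For 490 pairs from 505 reactions of the class, by size, reaction energies shift by 3.4 kcal/mol in the median and differences change by 0.2 kcal/mol; eight in ten differences change by no more than 0.4 kcal/mol; of 333 pairs with a lower member at M06-2X/def2-TZVP, that member is still the lower at ωB97M-V/def2-TZVP in 317, the other one in none, and the call is too close in 16; this pair was itself counted.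

For a pair of the class that was not counted, take the difference as it stands at M06-2X/def2-TZVP and use that value at ωB97M-V/def2-TZVP: eight pairs out of ten stay within 0.4 kcal/mol; the lower member stays the lower in 317 of 333 pairs that can be ranked; one reaction energy alone shifts by 3.4 kcal/mol in the median, at least double the 0.2 kcal/mol of a difference; agreement between the two settings is counted; the accuracy of either level is a separate matter.

In this pair the difference is the same to the tenth at both settings, within the rule's 0.4 kcal/mol; and the 4-cyanophenyl member keeps the lower reaction energy from M06-2X/def2-TZVP to ωB97M-V/def2-TZVP.

How often such an estimate holds was counted on some computed cases of the class; for further cases it may hold less often.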